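`Br[C:1]#[N+:2][O-:7].[CH2:5]=[O:3]`

One group changes between these two reactions: the group on C5 is hydrogen in one member and methyl in the other. The partner `[O-][N+]#CBr` stays the same, and it meets either `C=O`, the hydrogen member, or `CC=O`, the methyl member. With labels, the hydrogen member runs `Br[C:1]#[N+:2][O-:7].[CH2:5]=[O:3]>>Br[C:1]1=[N:2][O:7][CH2:5][O:3]1`, and the methyl member carries the same labels on the same atoms.

Reading the drawing as a bench chemist reads it, C1 carries the bromine, N2 has a formal positive charge and O7 a formal negative one. C1-O3 forms and O7-C5 forms in the same step, C1-N2 drops from a triple to a double bond, and O3-C5 drops to a single bond. The product is a ring of five atoms. The varied group therefore sits directly on a reacting atom: C5 is the carbon that receives the new bond from O7.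

That leaves plain questions. How high is the barrier with each group? What happens to the charge on the carbon that carries the change, and on the oxygen that attacks it? Where does each reaction end?

The setting, unless another is named: electronic energy, ωB97M-V/def2-TZVP//B3LYP-D3(BJ)/def2-SVP, the gas phase, with a barrier measured from the separated molecules. On the barrier itself, from the hydrogen member to the methyl member the barrier in electronic energy above the separated molecules at ωB97M-V/def2-TZVP//B3LYP-D3(BJ)/def2-SVP in the gas phase goes up by 1.6 kcal/mol, from 9.4 kcal/mol to 11.0 kcal/mol.

Now to the two transition states. The bond orders are of Wiberg's kind, in the IAO basis and the charges are IAO charges, at B3LYP-D3(BJ)/def2-SVP. As for their position on the path, the transition state is early in both members.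

The atom that carries the change comes next, and at that carbon the charge on C5 at the transition state of the methyl member, 0.24 e, is more positive than that at the transition state of the hydrogen member, 0.10 e. The next bond to ask about is O7-C5, and at its oxygen end the charge on O7 at the transition state of the methyl member, -0.34 e, is more negative than that at the transition state of the hydrogen member, -0.31 e. How do the two new bonds stand against each other once the methyl group is in place? At the transition state of the methyl member, O7-C5 and C1-O3 are about equally far along. For the remaining features of the saddle point, the two members are about the same in the mean share of their change in bond order that the two forming bonds have made, the charge on C1, the charge on O3 and the synchronicity, all at the transition state.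

The step ends in the ring `BrC1=NOCO1` for hydrogen and `C[C@@H]1ON=C(Br)O1` for methyl, and for these two products the reaction energy in electronic energy between the separate, relaxed molecules of the two sides at ωB97M-V/def2-TZVP//B3LYP-D3(BJ)/def2-SVP in the gas phase for the hydrogen member, -47.5 kcal/mol, is lower than that for the methyl member, -45.6 kcal/mol.

A second pair of barriers closes the account: the barrier in electronic energy above the separated molecules at B3LYP-D3(BJ)/def2-SVP in the gas phase for the methyl member, 9.3 kcal/mol, is higher than that for the hydrogen member, 8.0 kcal/mol.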